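Notes to self on a four-centre exchange between an imine and an ynamine. What the forecaster could see: the two reactants `C[C:5](C)=[NH:2]` and `C#[C:8][NH2:6]`, the product `C#[C:8][NH:2][C:5](C)(C)[NH2:6]`, the list of bonds that change, and the level and medium that were asked for. What it saw nothing of: any energy, any distance, any bond order of the calculation.

Reading the drawn structures for myself. C5-N6 forms and N2-C8 forms, while N6-C8 breaks. C5-N2 drops to a single bond. The four reacting atoms N2, C5, N6 and C8 make up a ring of four at the saddle point. In the product C5 carries two methyl groups and two nitrogens, and C8 keeps its triple bond to the terminal carbon.

Now the forecast. The forecaster reasoned that N6-C8 would be costly to cleave because the lone pair on nitrogen should reinforce a bond to an sp carbon. It reasoned that a ring of four should give poor orbital overlap. The forecaster thought that the two methyl groups on C5 would make that carbon a weaker electrophile toward N6, though it thought that they might steady some positive character there. It expected no group able to spread charge, so it expected a high barrier. For the geometry, the forecaster pictured bond making and bond breaking at comparable progress. It expected C5-N6 to be stretched beyond an ordinary single bond, and it expected N6-C8 to be clearly lengthened from its ynamine value. The forecaster assumed that the product would be only somewhat more stable than the reactants, so it guessed a central transition state.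

Next, the geometry from the calculation. The saddle point shows 1.99 Å for C5-N6 and 1.57 Å for N2-C8 and 1.49 Å for N6-C8 at the transition state. Setting the two bonds at C8 side by side: N6-C8 at the transition state, 1.49 Å, is shorter than N2-C8, 1.57 Å.

For anything about bond orders I need the convention: charges are IAO charges and bond orders are Wiberg bond orders in the IAO basis, at B3LYP-D3(BJ)/def2-SVP on the data set's geometries. On how far each bond has come: C5-N6 has made 42% of its change in bond order at the transition state, N2-C8 has made 68% of its change in bond order, and N6-C8 has made 24% of its change in bond order. Bond making is thus further ahead of bond breaking than in the forecaster's picture of comparable progress. Over the set, on average the three forming and breaking bonds stand at 45% of their change in bond order. The calculation also gives a synchronicity of 0.74 at the transition state. The old double bond appears as C5-N2 with a bond order of 1.22 at the transition state. Between the two new bonds, N2-C8 is further along than C5-N6 at the transition state. At C8 itself, at the transition state, N6-C8 is less advanced than N2-C8.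

Charges on the ring, for later reference: the calculation gives a charge of 0.28 e on C5 at the transition state and a charge of -0.42 e on N6.

Now the energies, and the convention again comes before them: what follows is electronic energy at B3LYP-D3/TZVP in the gas phase wherever nothing else is named, with each barrier counted from the separate reactants, each as the data set optimised it on its own. The energies are the RGD1 data set's own, at B3LYP-D3/TZVP; the set assigned the saddle point to this reaction with a trained classifier and reports no path followed from it at a DFT level; bond orders and charges are ours, at B3LYP-D3(BJ)/def2-SVP on the data set's geometries. The calculation gives a 52.5 kcal/mol barrier in electronic energy at B3LYP-D3/TZVP in the gas phase (above the separate reactants, each as the data set optimised it on its own). Between the two sides it gives a reaction energy of -12.9 kcal/mol in electronic energy at B3LYP-D3/TZVP in the gas phase (between the molecules of the two sides, each as the data set optimised it on its own). For the way back it gives a reverse barrier of 65.5 kcal/mol in electronic energy at B3LYP-D3/TZVP in the gas phase (above the product as the data set optimised it on its own).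

Verdicts, item by item. On the height: the blind forecast of 48.0 kcal/mol for the barrier in electronic energy at B3LYP-D3/TZVP in the gas phase (above the separate reactants, each as the data set optimised it on its own) came out 4.5 kcal/mol too low. On the new bond at C5: the blind forecast of 2.00 Å for C5-N6 at the transition state came out 0.01 Å too long, which counts as a hit. On the bond that breaks: the forecast of 1.85 Å for N6-C8 came out 0.36 Å too long. On where the saddle point stands: the blind forecast that the transition state would be central holds: the transition state is central.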